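Which bonds have to be made and broken in `[Cl:7][C:4][Cl:1].CC(C)(C)C[C:3]#[CH:5]>>CC(C)(C)C[C:3]1=[CH:5][C@@:4]1([Cl:7])[Cl:1]`, and how high is the barrier of that step?

As drawn, from left to right, this step is an addition of a singlet carbene to an alkyne (a cyclopropene forms).

Two bonds have to be made, C4-C5 and C4-C3, and both of them start from the same atom, C4. As drawn, no bond has to be broken. C3-C5 stays in place between its two carbons: it is a triple bond on the left of the arrow and a double bond on the right.

Take the partners one at a time. The carbene is dichlorocarbene: a single carbon, C4, that bears Cl1 and Cl7 and nothing else. It has two bonds as drawn, no hydrogen and no formal charge. The two chlorines stay on C4 throughout the drawing.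

The alkyne is a terminal one, and its two reacting atoms carry different things. C5 stands at the end of the chain and bears one hydrogen. C3 is the inner carbon of the triple bond and bears a methylene group, and that methylene leads on to a tert-butyl group. The alkyne holds only carbon and hydrogen, and it carries no formal charge either.

What is new in the product is a three-membered ring of C3, C4 and C5, a cyclopropene. C4 now bears four bonds, to C3, C5, Cl1 and Cl7, while C5 keeps its hydrogen and C3 keeps its methylene group.

On geometries from B3LYP-D3(BJ)/def2-SVP throughout: electronic energies in the gas phase, with barriers from the complex of the two partners. The two molecules first bind to a complex that lies 5.5 kcal/mol below them at B3LYP-D3(BJ)/def2-SVP; the saddle point lies above that complex and 1.5 kcal/mol below the separated molecules: hence the barriers here count from the complex. Keep basis-set superposition in mind: with a double-zeta basis, partners that sit close use each other's basis functions, so the complex and the saddle point both come out a few kcal/mol too low relative to the separated molecules. The barrier of this step: 4.0 kcal/mol at B3LYP-D3(BJ)/def2-SVP; 7.5 kcal/mol at ωB97M-V/def2-TZVP; the move, +3.5 kcal/mol. Its class, 111 steps computed alike, has a median of +3.5 kcal/mol for that change, with eight of ten from +2.4 kcal/mol to +5.5 kcal/mol: this step lies inside that span. Add the class's median to a barrier at B3LYP-D3(BJ)/def2-SVP: in eight of ten or more of these steps the sum lay within 2.0 kcal/mol of the barrier at ωB97M-V/def2-TZVP; on a next step of the class allow for as much. On this step itself 4.0 kcal/mol with the median added gives 7.5 kcal/mol, 0.0 kcal/mol from the 7.5 kcal/mol at ωB97M-V/def2-TZVP: within that allowance; without the median added the miss is 3.5 kcal/mol; this step is itself among the 111 steps counted.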